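Start with the groups on the reacting atoms in `COC(=O)[C:4](/[CH:2]=[N:5]/c1ccc(OC)cc1)=[N+:1]=[N-:9]>>COC(=O)[c:4]1[cH:2][n:5](-c2ccc(OC)cc2)[n:9][n:1]1`. On the left, C4 carries a methyl ester group and is double-bonded to N1, the inner nitrogen of a diazo unit; N1 has the formal plus charge and the end nitrogen N9 the formal minus charge. C4 also holds C2, a carbon with one hydrogen, and C2 is double-bonded to N5, the imine nitrogen. N5 bears a para-methoxyphenyl group, and the methoxy group stands opposite that link on the benzene ring.

As drawn, from left to right, this step is a ring closure of an alpha-diazoimine to a 1,2,3-triazole.

The product is a neutral five-membered ring of two carbons and three adjacent nitrogens, with no formal charges. In it, C4 bears the methyl ester group and is bonded to N1 and C2; C2 bears the hydrogen and is bonded to N5; N5 bears the para-methoxyphenyl group and is bonded to N9. The new bond is N5-N9: the imine nitrogen joins the end nitrogen of the diazo unit, and this closes the ring. Nothing is cut: no pair of atoms bonded on the left comes apart on the right. In the drawn ring, N5-C2 and C4-N1 drop to single bonds and C2-C4 gains double-bond character. N5 has two neighbours on the left and three on the right.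

One set of geometries, optimised at B3LYP-D3(BJ)/def2-SVP, serves both levels; each reaction energy is taken between the reactant and the product, each at its lowest located minimum; the energies are electronic, in the gas phase. This step's reaction energy is -14.5 kcal/mol at B3LYP-D3(BJ)/def2-SVP and -12.6 kcal/mol at B3LYP-D3(BJ)/def2-TZVP: the reaction energy shifts by +1.9 kcal/mol. Within the class, over 92 counted steps, the shift has a median of +2.3 kcal/mol, eight of ten from +1.9 kcal/mol to +2.8 kcal/mol; among those counted, this step lies at the lower end of that span. For a further step of this class, its reaction energy at B3LYP-D3(BJ)/def2-SVP plus 2.3 kcal/mol stands for the one at B3LYP-D3(BJ)/def2-TZVP; 0.5 kcal/mol is the margin, that span's farthest reach from its median; the margin is on the shift between the two levels alone, not on how accurate either level is. On this step: -14.5 kcal/mol plus 2.3 kcal/mol gives -12.2 kcal/mol; the calculation at B3LYP-D3(BJ)/def2-TZVP has -12.6 kcal/mol, a gap of 0.4 kcal/mol, inside the margin.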